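`CO[c:3]1[cH:5][cH:4]c(=O)o[cH:9]1.CS[C:1]#[C:7]C>>CO[C:3]1=[CH:5][C@H:4]2C(=O)O[C@@H:9]1[C:1](SC)=[C:7]2C`

`C[c:3]1[cH:5][cH:4]c(=O)o[cH:9]1.CS[C:1]#[C:7]C>>CS[C:1]1=[C:7](C)[C@H:4]2C(=O)O[C@@H:9]1[C:3](C)=[CH:5]2`

As drawn, from left to right, either reaction is a Diels-Alder reaction of a 2-pyrone with an alkyne.

The two reactions differ at one position: C3 of the pyrone carries a methoxy group in the methoxy member and a methyl group in the methyl member. The pyrone is a six-membered lactone ring of five carbons and one oxygen. Its ring oxygen stands between the carbonyl carbon and C9, and the ring runs on from C9 through C3 and C5 to C4, which is bonded to the carbonyl carbon. The partner in both members is one alkyne, whose C1 bears a methylthio group and whose C7 bears a methyl group. In both members two bonds form, C4-C7 and C9-C1, and the drawing has no bond breaking. C7-C1 is a triple bond in the alkyne and a double bond in the product; C3-C5 rises to a double bond, and C3-C9 and C4-C5 drop to single bonds. C3 takes part in neither new bond; it stands next to C9, an atom that gains one. Each product is a bridged bicyclic lactone with C4 and C9 as bridgeheads, linked by three bridges: the carbonyl carbon and ring oxygen, C5 and C3, C7 and C1. The varied group stays on C3, now an alkene carbon.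

Gaps of 1.0 kcal/mol or less are left uncalled; a barrier means, for both members, the height above the separated molecules; no structure is optimised anew in the solvent model: the geometries are the gas-phase ones; every barrier below is an electronic energy at B3LYP-D3(BJ)/def2-SVP.

In the gas phase the barrier is 15.7 kcal/mol for the methoxy member and 16.9 kcal/mol for the methyl member; the gap is 1.2 kcal/mol, and the lower barrier is the methoxy member's.

In a conductor-like polarizable continuum model of toluene, the methoxy member has a barrier of 16.5 kcal/mol and the methyl member one of 17.6 kcal/mol; the gap is 1.1 kcal/mol, and the lower barrier is the methoxy member's.

With the change of medium the methoxy member's barrier moves by +0.8 kcal/mol and the methyl member's by +0.7 kcal/mol; with its sign, as the methyl member's barrier less the methoxy member's, the gap reads +1.2 kcal/mol and then +1.1 kcal/mol: a move of 0.1 kcal/mol.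

With 533 pairs of 315 reactions of this class counted, the sizes of the moves have these medians: 0.7 kcal/mol for a barrier, 0.2 kcal/mol for a gap; for eight of ten gaps the move is 0.5 kcal/mol or less; counted over the 344 pairs whose gap is called in the gas phase: the same order in the conductor-like model of toluene in 320, the other order in none, too close to call in 24; this pair is one of those counted.

When a further pair of the class is taken up, take the gap in the gas phase as the estimate of the gap in the conductor-like model of toluene, usually to within 0.5 kcal/mol; a barrier by itself moves by 0.7 kcal/mol in the median, at least twice as far as a gap (0.2 kcal/mol); these numbers are on the change of medium alone, not on how true the continuum model is.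

This pair's own move of the gap, 0.1 kcal/mol, lies within the 0.5 kcal/mol that covers eight cases of ten; the pair's order holds: the methoxy member has the lower barrier in the gas phase and in the conductor-like model of toluene.

How often such an estimate holds was counted on some computed cases of the class; for further cases it may hold less often.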